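`[N-:8]=[N+:4]=[O:9].C/[CH:1]=[CH:3]\C=O>>C[C@H:1]1[O:9][N:4]=[N:8][C@H:3]1C=O`

`[N-:8]=[N+:4]=[O:9].C/[CH:1]=[CH:3]\CC#N>>C[C@H:1]1[O:9][N:4]=[N:8][C@H:3]1CC#N`

Read from left to right, both reactions drawn here are of one class: each is a 1,3-dipolar cycloaddition of nitrous oxide to an alkene.

In both reactions one partner is nitrous oxide, with the terminal nitrogen N8, the central nitrogen N4 and the oxygen O9, and the other is an alkene whose double bond C1-C3 carries a methyl group on C1. Two bonds form, O9-C1 and N8-C3, and no bond is drawn as breaking outright: O9-N4 drops to a single bond, and C1-C3 drops to a single bond. The one group that is changed stands on C3, an atom of the new bond N8-C3. The formyl member has a formyl group there, its carbonyl carbon bound to C3; the cyanomethyl member has a cyanomethyl group, a methylene carbon bound to C3 and bearing the cyano group. Each product is a five-membered ring of C1, O9, N4, N8 and C3, with a double bond between N4 and N8, the methyl group on C1 and the changed group on C3.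

The two barriers have the same kind of zero: the separated molecules; no lower barrier is named where the two lie within 1.0 kcal/mol; the geometries come from B3LYP-D3(BJ)/def2-SVP for both kinds of energy, the harmonic frequencies from the same level; the level and the medium stay the same throughout: B3LYP-D3(BJ)/def2-SVP, in the gas phase; for the free energies every molecule counts as an ideal gas at 1 atm and 298.15 K; at the saddle point the two molecules move as one: of two molecules' translation and rotation only one molecule's is left, and the free energy counts that loss where the electronic energy does not.

The barriers in electronic energy are 23.8 kcal/mol for the formyl member and 22.3 kcal/mol for the cyanomethyl member: the two lie 1.5 kcal/mol apart, and the cyanomethyl member has the lower barrier.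

In free energy one finds a barrier of 35.8 kcal/mol for the formyl member and of 34.6 kcal/mol for the cyanomethyl member: the cyanomethyl member has the lower barrier, by 1.2 kcal/mol.

The formyl member's barrier moves by +12.0 kcal/mol from electronic energy to free energy, the cyanomethyl member's by +12.3 kcal/mol: the gap (the cyanomethyl member's barrier less the formyl member's) goes from -1.5 kcal/mol to -1.2 kcal/mol and so moves by 0.3 kcal/mol.

Over 214 counted pairs, made of 201 reactions of this class, by size, the median move is 12.1 kcal/mol for a barrier and 0.3 kcal/mol for a gap, and eight gaps of ten move by 0.7 kcal/mol or less; of the 120 pairs whose gap is called in electronic energy, the order in free energy is the same in 103, the reverse in none and too close to call in 17; this pair is among those counted.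

When a further pair of the class is taken up, the gap in electronic energy carries over to free energy as it is, within 0.7 kcal/mol in eight cases of ten; a barrier by itself moves by 12.1 kcal/mol in the median, at least twice as far as a gap (0.3 kcal/mol); none of these numbers says how accurate the harmonic treatment is.

Worked on this pair: a move of 0.3 kcal/mol, within the allowance of 0.7 kcal/mol; the order of the two holds, with the cyanomethyl member the lower in electronic energy as in free energy.

How often such an estimate holds was counted on some computed cases of the class; for further cases it may hold less often.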